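A: Here is the structure: `Fc1ccc([C:3](=[O:4])[N:5]2[CH2:1][C@@H:8]([c:6]3nc(-c4ccccn4)no3)[CH2:9][CH2:2][CH2:7]2)c(F)c1`.

B: Start at the difluorophenyl ring. It carries C3, which holds O4 and is bonded to N5, and N5 opens the ring C7-C2-C9-C8-C1-N5. C8 carries the oxadiazole through C6, with the pyridine at the far end.

A: What happens to that ring?

B: No bond forms or breaks: this is a piperidine ring passing out of its chair.

A: Where does C6 stand, and is this chair the lower one?

B: In the chair, C6 on C8 is axial. Whether this chair is the lower of the two was not computed.

A: What supplied the numbers?

B: Energies and structures were taken from a neural network potential named OrbMol v2.

A: And which forms does the step join?

B: A chair lies at the start and a twist-boat at the end. The step stops before the other chair, which was left out.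

A: The forecaster began at the amide, reasoning that N5 lay nearly flat and conjugated with C3 and O4, which had already eased the ring torsions at C1 and C7 and made leaving the chair a little easier than in plain cyclohexane. The axial oxadiazole was weighed next, and its slim shape was judged a mild penalty that left the starting chair slightly strained. In the twist-boat, the reasoning ran, C6 could swing to a pseudo-equatorial place and offset part of the torsional cost, which trimmed both the barrier and the end energy. The amide rotation was held fixed, and the difluorophenyl, oxadiazole and pyridine groups were treated as spectators. The transition region was pictured as a half-chair-like form with C1, N5 and C7 nearly coplanar, a shape the amide tolerated well.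

B: What did the calculation find for the barrier?

A: Counting starts at the first minimum, with gas-phase electronic energy, unless said otherwise. The path crosses a saddle point 8.1 kcal/mol above the start in electronic energy and carries a barrier of 8.5 kcal/mol in free energy at 298 K, low modes treated after Grimme. The path was traced from a single starting conformer.

B: And the forecast of that barrier?

A: The guess of 9.0 kcal/mol for the barrier in electronic energy ended up 0.9 kcal/mol too high.

B: What does the ring do along the path?

A: The total pucker of the ring goes from 0.56 Å in the chair to 0.55 Å at the saddle point and to 0.76 Å in the twist-boat. The twist about C3-N5 (zero when flat) measures about 15° at the saddle point, and the angle sum at N5 moves from about 360° through 360° in the transition structure to about 360°.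

B: Which method stands behind the energies?

A: The potential stands in for ωB97M-V/def2-TZVPD.

B: And the end of the step?

A: Counted from the start, the final form is 3.2 kcal/mol higher in electronic energy, and the free energy of the step at 298 K comes to 3.6 kcal/mol. The saddle point stands 4.9 kcal/mol in electronic energy for the reverse step. For the end minus the start in electronic energy the guess was 4.0 kcal/mol, 0.8 kcal/mol too high.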